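In `c1cc(/[CH:4]=[CH:3]/[CH2:7][S:8][C:6]#[N:9])co1` a furan ring sits on C4, joined through a ring carbon that has no bond to the oxygen. C4 is one end of the C3-C4 double bond, and C4 and C3 each carry one hydrogen. C3 holds the methylene carbon C7, and C7 holds S8, the sulfur of a thiocyanate group whose cyano carbon C6 is triply bonded to N9. The other side of the step is `c1cc([C@@H:4]([N:9]=[C:6]=[S:8])[CH:3]=[CH2:7])co1`. As drawn, from left to right, this step is a [3,3]-sigmatropic rearrangement of an allylic cyanate or thiocyanate to an isocyanate or isothiocyanate.

What happens at the sulfur? S8-C7 breaks, and C6-S8 rises to a double bond. S8 ends as the terminal atom of the isothiocyanate group, bonded to C6 alone.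

What happens at the nitrogen? N9-C4 forms, and N9-C6 drops to a double bond. C6 stands between N9 and S8, with two double bonds.

What happens along the three-carbon chain? C3-C4 drops to a single bond, and C7-C3 rises to a double bond. C7 is a terminal methylene group in the product. C4 there bears four different groups: hydrogen, the furan ring, N9 and the vinyl group, and it is drawn as a stereocentre of one configuration.

The level is B3LYP-D3(BJ)/def2-SVP throughout, and the kind of energy is electronic; the structures are the gas-phase ones throughout, and a solvent model is laid on them in single-point calculations; as its zero a barrier has the reactant at its lowest located minimum. From a conductor-like polarizable continuum model of acetonitrile to the SMD (solvation model based on density) continuum model of acetonitrile this step's barrier goes from 17.4 kcal/mol to 16.6 kcal/mol, and the shift is -0.8 kcal/mol. With 384 steps of this class counted, the median shift of the barrier is -0.7 kcal/mol; eight of ten lie between -1.3 kcal/mol and -0.3 kcal/mol; this step belongs to those counted and lies within that span. If a further step of this class is in question, the class's rule gives that step's barrier in the SMD model of acetonitrile as the one in the conductor-like model of acetonitrile less 0.7 kcal/mol, plus or minus 0.6 kcal/mol (so far does the span reach from its median); no error of a continuum model is in that margin, only the spread of the shift; more than half of the median shift is margin here (0.6 kcal/mol of 0.7 kcal/mol): the direction carries to a further step, the size much less so. Carried out on this step, the rule gives 17.4 kcal/mol less 0.7 kcal/mol, that is 16.7 kcal/mol, and the calculation in the SMD model of acetonitrile has 16.6 kcal/mol; the gap, 0.1 kcal/mol, lies inside the margin; the barrier in the conductor-like model of acetonitrile, left as it is, lies 0.8 kcal/mol from the value computed in the SMD model of acetonitrile. On the same geometries the more reliable ωB97M-V/def2-TZVP puts this step's gas-phase barrier 8.4 kcal/mol higher than B3LYP-D3(BJ)/def2-SVP does.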